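The frontier orbital energies of the two molecules in `CC(=O)[C:4]#[N+:2][S-:8].CCC[C:5]#[N:6]>>CCC[c:5]1[s:8][n:2][c:4](C(C)=O)[n:6]1` are the place to begin, and here partner A is `CC(=O)[C:4]#[N+:2][S-:8]`, which bears N2, C4 and S8, and partner B is `CCC[C:5]#[N:6]`, which bears C5 and N6. Partner A has the HOMO of partner A at -6.5 eV at B3LYP-D3(BJ)/def2-SVP and the LUMO of partner A at -2.7 eV at B3LYP-D3(BJ)/def2-SVP. Partner B has the HOMO of partner B at -8.9 eV at B3LYP-D3(BJ)/def2-SVP and the LUMO of partner B at 0.6 eV at B3LYP-D3(BJ)/def2-SVP. Which pairing of an occupied orbital with an empty one has the narrower gap? Of the two pairings, the gap from the HOMO of partner B to the LUMO of partner A at B3LYP-D3(BJ)/def2-SVP, 6.1 eV, is smaller than the gap from the HOMO of partner A to the LUMO of partner B at B3LYP-D3(BJ)/def2-SVP, 7.1 eV.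

The step drawn here, read from left to right, is a 1,3-dipolar cycloaddition of a nitrile sulfide to a nitrile.

The structures show what has to change. In partner A, C4 carries an acetyl group and is triply bonded to N2, which bears a formal positive charge. S8, attached to N2, bears a formal negative charge, and C4 and S8 are the two ends of the three-atom chain. In partner B, C5 carries a propyl group and is triply bonded to N6. Two bonds must form: C4-N6 joins the acetyl-bearing carbon to the nitrile nitrogen, and S8-C5 joins sulfur to the propyl-bearing carbon. No bond breaks in the drawing. The product is a five-membered ring that bears the acetyl and propyl groups. How far has each new bond come at the transition state? What has become of the two triple bonds? Does the path pass through an intermediate?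

The optimised saddle point, with a single imaginary frequency of 316i cm-1, has 2.03 Å for C4-N6 and 2.69 Å for S8-C5 at the transition state. For the description of bonding and charge, the bond orders are of Wiberg's kind, in the IAO basis and the charges are IAO charges, at B3LYP-D3(BJ)/def2-SVP. The bond order of C4-N6 at the transition state, 0.32, is larger than that of S8-C5, 0.23. For the two triple bonds of the reactants, the same structure has C4-N2 with a bond order of 2.14 at the transition state and N6-C5 with a bond order of 2.59. In terms of progress, C4-N6 has made 26% of its change in bond order, and S8-C5 has made 19% of its change in bond order. On average the two forming bonds stand at 22% of their change in bond order, and the transition state is early. The path has a single stage, with a synchronicity of 0.86 at the transition state.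

Has charge crossed between the partners at this point? The calculation has a net charge of 0.00 e on partner A at the transition state and a net charge of 0.00 e on partner B at the transition state. At the sulfur end, the atomic charges run as a charge of -0.06 e on S8 at the reactant end of the path and then a charge of 0.00 e on S8 at the transition state. At the nitrile nitrogen, the values are a charge of -0.28 e on N6 at the reactant end of the path and then a charge of -0.28 e on N6 at the transition state.

How high is the climb to this structure, and where does the step end? For these energies, the level is B3LYP-D3(BJ)/def2-TZVP//B3LYP-D3(BJ)/def2-SVP in the gas phase and the energies are given in electronic energy with zero-point energy, unless something else is named; a barrier is counted from the separated molecules. The climb comes out as a barrier in electronic energy with zero-point energy above the separated molecules at B3LYP-D3(BJ)/def2-TZVP//B3LYP-D3(BJ)/def2-SVP in the gas phase that comes to 7.0 kcal/mol. The step ends with a reaction energy in electronic energy with zero-point energy between the separate, relaxed molecules of the two sides at B3LYP-D3(BJ)/def2-TZVP//B3LYP-D3(BJ)/def2-SVP in the gas phase that comes to -44.7 kcal/mol. For steps of this kind the more reliable ωB97M-V/def2-TZVP puts the reaction energy about 8 kcal/mol lower than B3LYP-D3(BJ)/def2-TZVP does, which would make it about -53 kcal/mol with zero-point energy for this step.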